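`COc1ccccc1[C:6](=[O:8])[Si:3](C)(C)C`

The carbonyl carbon C6 carries two substituents beside its oxygen O8: a trimethylsilyl group, attached through Si3, and a benzene ring with a methoxy group on the ring carbon next to the one bonded to C6: `COc1ccccc1[C:6](=[O:8])[Si:3](C)(C)C>>COc1ccccc1[C:6][O:8][Si:3](C)(C)C`. The step drawn here, read from left to right, is a 1,2-shift of silicon from carbon to oxygen in an acylsilane. In the reactant, C6 has three neighbours: O8 by a double bond, Si3 by a single bond and the ring carbon by a single bond. O8 is terminal, bonded to C6 alone. Si3 has four carbon neighbours: C6 and the three methyl carbons. Si3 and O8 are both attached to C6, and no bond joins them in the reactant. Three bonds separate the methoxy oxygen from C6. Neither structure carries a formal charge. Between the two structures, the Si3-C6 bond breaks and a new Si3-O8 bond forms, so silicon exchanges C6 for O8 as its fourth neighbour. C6-O8 drops to a single bond. No hydrogen moves, no atom enters or leaves, and the two structures are isomers. The three methyl groups on silicon, the methoxy group and the bond from C6 to the ring are the same on both sides. In the product, O8 bears C6 and Si3, while C6 bears the ring carbon and O8: two bonds, no hydrogen and no charge as drawn, which makes C6 a carbene carbon. The geometries come from B3LYP-D3(BJ)/def2-SVP; the barriers, electronic energies in the gas phase, count from the reactant at its lowest located minimum. Between B3LYP-D3(BJ)/def2-SVP and ωB97M-V/def2-TZVP this step's barrier moves by -5.7 kcal/mol: from 36.8 kcal/mol to 31.1 kcal/mol. Its class, 43 steps computed alike, has a median of -7.1 kcal/mol for that change, with eight of ten from -7.8 kcal/mol to -6.7 kcal/mol: this step lies over the upper end of that span. What to allow for on a next step of this class computed alike: 0.7 kcal/mol around the barrier at B3LYP-D3(BJ)/def2-SVP with the class's median added, as in eight of ten or more of these steps. For this step the sum did not come within the allowance: 29.7 kcal/mol, 1.4 kcal/mol from its barrier at ωB97M-V/def2-TZVP; taken as it is, the barrier at B3LYP-D3(BJ)/def2-SVP misses that at ωB97M-V/def2-TZVP by 5.7 kcal/mol; this step is one of the 43 steps counted.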